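`C[CH:3](C)[CH2:5][C:6](=O)CN`

Two methyl groups and the hydrogen H3 sit on C3, while C6 carries the carbonyl oxygen and an aminomethyl group, in the reaction as drawn: `C[CH:3](C)[CH2:5][C:6](=O)CN>>C[C:3](C)=[CH2:5].NC[CH:6]=O`. A class here gathers steps in which the same bonds change; in this step a carbon-hydrogen bond forms, a carbon-carbon bond breaks, a carbon-hydrogen bond breaks and a carbon-carbon single bond becomes a double bond; its fellow members are steps that start from one molecule, from two public data sets, recomputed here. The sorting looks at the changing bonds and at which of them share an atom, at nothing beyond in the molecule; the members hold up to 10 non-hydrogen atoms.

The reactant is an open-chain amino ketone. Its carbon skeleton runs from the branched carbon C3 through the methylene carbon C5 to the carbonyl carbon C6, so C3 and C6 are separated by one atom and share no bond. C5 bears two hydrogens and has C3 and C6 as its carbon neighbours. C3 is a tertiary carbon with H3 as its sole hydrogen. The primary amino group stands on the other carbon neighbour of C6, a methylene carbon that is not one of the reacting atoms. C5-C6, the bond joining the two parts of the chain, breaks, and the one molecule comes apart into two. C3-H3 breaks and C6-H3 forms, which gives H3 a new carbon partner across the atom C5. At the saddle point the reacting atoms C3, H3, C6 and C5 form a ring of four atoms. C3-C5 rises to a double bond. New in the products are that double bond, in the alkene, where C3 now bears its two methyl groups and C5 is a methylene end, and the aldehyde hydrogen of the amino aldehyde, where C6 now bears the former H3 in place of C5.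

In this class one molecule passes through the saddle point; level, geometries and harmonic frequencies: B3LYP-D3(BJ)/def2-SVP; an ideal gas, 298.15 K, 1 atm; barriers count from the minimum at the reactant end of the path. To the electronic barrier are added the changes in zero-point energy and thermal enthalpy and the entropy term, which is minus the temperature times the change in entropy. This step's barrier is 69.9 kcal/mol in electronic energy and 67.7 kcal/mol in free energy: a correction of -2.2 kcal/mol. Over 270 counted steps of the class: a median correction of -3.1 kcal/mol, -6.1 kcal/mol to -2.0 kcal/mol for four in five; this step's correction lies inside that range. An estimate for a further step of the class: its electronic barrier with 3.1 kcal/mol taken off, give or take 3.0 kcal/mol; at least four counted steps in five bear that out. What the median correction gives here, 66.8 kcal/mol, misses the computed 67.7 kcal/mol by 0.9 kcal/mol: inside the margin.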